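The question is what happens to the barrier of the cycloaddition `Clc1ccccc1[N:4]=[N+:7]=[N-:1].O=C(C(F)(F)F)[CH:3]=[CH2:5]>>O=C(C(F)(F)F)[C@@H:3]1[N:4](c2ccccc2Cl)[N:7]=[N:1][CH2:5]1` when the 2-chlorophenyl group on N4 is replaced by a 3-cyanophenyl group, as in `N#Cc1cccc([N:4]=[N+:7]=[N-:1])c1.O=C(C(F)(F)F)[CH:3]=[CH2:5]>>N#Cc1cccc([N:4]2[N:7]=[N:1][CH2:5][C@@H:3]2C(=O)C(F)(F)F)c1`.

The answer starts from the drawn structures. The two azides are `[N-:1]=[N+:7]=[N:4]c1ccccc1Cl` and `N#Cc1cccc([N:4]=[N+:7]=[N-:1])c1`, and both meet the same alkene, `[CH2:5]=[CH:3]C(=O)C(F)(F)F`. In each azide the aryl ring is bonded to N4, an atom that gains a bond. The chlorine stands ortho to the ring carbon bonded to N4, and the cyano group stands meta to it. Neither group sits on a reacting atom. On the alkene, C3 carries the carbonyl group with its trifluoromethyl group, and C5 is a methylene end. Two bonds form, N4-C3 and N1-C5, and a five-membered ring of N4, N7, N1, C5 and C3 closes. C3-C5 drops to a single bond, and so does N4-N7.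

The forecaster reasoned that the decisive interaction would be between the filled orbital of the azide and the empty orbital of the alkene. It expected anything that withdraws density from the azide to slow the reaction. The meta cyano group should lower the filled orbital of its azide and push the barrier up. The forecaster thought the ortho chlorine would withdraw more weakly and would partly offset this by lone-pair donation. The ortho group should also twist the ring out of the azide plane and leave the azide closer to its intrinsic reactive state. The forecaster concluded that the 2-chlorophenyl azide would have the lower barrier and guessed a size for the gap.

The level is ωB97M-V/def2-TZVP//B3LYP-D3(BJ)/def2-SVP in the gas phase, the energies are given in electronic energy and a barrier is counted from the separated molecules, unless something else is named. On the order of the two members, the blind forecast that the 2-chlorophenyl member would have the lower barrier holds: the barrier in electronic energy above the separated molecules at ωB97M-V/def2-TZVP//B3LYP-D3(BJ)/def2-SVP in the gas phase for the 3-cyanophenyl member, 16.9 kcal/mol, is higher than that for the 2-chlorophenyl member, 14.9 kcal/mol. The blind forecast of 1.5 kcal/mol for the gap by which the 2-chlorophenyl member would lie below the other, both barriers taken in electronic energy above the separated molecules at ωB97M-V/def2-TZVP//B3LYP-D3(BJ)/def2-SVP in the gas phase, came out 0.5 kcal/mol too small, which counts as a hit. For the exchange of the aryl group on N4, the barrier in electronic energy above the separated molecules at ωB97M-V/def2-TZVP//B3LYP-D3(BJ)/def2-SVP in the gas phase of the 2-chlorophenyl member lies 2.0 kcal/mol below that of the 3-cyanophenyl member.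

Next come the two transition states. Bond orders are Wiberg bond orders in the IAO basis and charges are IAO charges, at B3LYP-D3(BJ)/def2-SVP. The group that was changed sits on N4. The bond to ask about is therefore N4-C3, set beside N1-C5. In the calculation, at the transition state of the 2-chlorophenyl member, N4-C3 is less advanced than N1-C5. Likewise, at the transition state of the 3-cyanophenyl member, N4-C3 is less advanced than N1-C5. On the position along the path, the transition state is early in both members. For the remaining quantities at this point of the path, the two members are about the same in the mean share of their change in bond order that the two forming bonds have made, the charge on N4, the charge on N1, the charge on C3, the charge on C5 and the synchronicity, all at the transition state.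

The step ends in the new ring, with a reaction energy for the 2-chlorophenyl member of -28.0 kcal/mol in electronic energy between the separate, relaxed molecules of the two sides at ωB97M-V/def2-TZVP//B3LYP-D3(BJ)/def2-SVP in the gas phase. Its counterpart is a reaction energy for the 3-cyanophenyl member of -27.0 kcal/mol in electronic energy between the separate, relaxed molecules of the two sides at ωB97M-V/def2-TZVP//B3LYP-D3(BJ)/def2-SVP in the gas phase.

Read with the method used for the geometries, the barrier in electronic energy above the separated molecules at B3LYP-D3(BJ)/def2-SVP in the gas phase for the 2-chlorophenyl member, 8.2 kcal/mol, is lower than that for the 3-cyanophenyl member, 9.6 kcal/mol.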